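In `CO[C:9]#[CH:4].C1CO[BH:1]O1>>CO/[CH:9]=[CH:4]/[B:1]1OCCO1`, a methoxy group sits on C9 of the alkyne and one hydrogen on C4, while B1 of the borane carries H1 and two oxygens. The step drawn here, read from left to right, is a hydroboration of an alkyne by a free monomeric borane, boron and hydrogen adding to one side over four centres. The alkyne is methoxyethyne, `[CH:4]#[C:9]OC`, with a triple bond between C9 and C4. The borane `[BH:1]1OCCO1` is a five-membered ring of one boron, two oxygens and two methylene carbons. The product `CO/[CH:9]=[CH:4]/[B:1]1OCCO1` is an alkene with a boron ring on one end. Two bonds are new on the product side, C4-B1 and C9-H1, and one is gone, B1-H1: H1 passes from B1 to C9. C4-C9 is a double bond in the product. There C9 bears the former H1 as well as the methoxy group, and C4 bears B1 as well as its hydrogen. The methoxy group and the boron ring are drawn trans across that double bond. One set of geometries, optimised at B3LYP-D3(BJ)/def2-SVP, serves both levels; by reaction energy is meant the difference between the separate, relaxed molecules of the two sides; all energies are electronic energies in the gas phase. This step's reaction energy reads -61.8 kcal/mol at M06-2X/def2-TZVP and -63.9 kcal/mol at ωB97M-V/def2-TZVP, a shift of -2.1 kcal/mol. Among the 104 steps counted for this class, the shift has a median of -1.9 kcal/mol, eight of ten from -2.3 kcal/mol to -1.4 kcal/mol; among those counted, this step lies inside that span. On a further step of the class, the reaction energy at ωB97M-V/def2-TZVP is estimated as the one at M06-2X/def2-TZVP less 1.9 kcal/mol, with a margin of 0.5 kcal/mol, that span's farthest reach from its median; what the margin covers is the shift's spread among the counted steps, not the error of either level. Applied to this step, the rule turns -61.8 kcal/mol into -63.7 kcal/mol (less 1.9 kcal/mol), against -63.9 kcal/mol at ωB97M-V/def2-TZVP, a gap of 0.2 kcal/mol, inside the margin.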